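`C[N:7]=[C:4]=Nc1ccccn1.[O:8]=[CH:6][OH:5]`

A methyl group sits on N7 and a pyridine ring sits on the other nitrogen of the carbodiimide in the reaction as drawn: `C[N:7]=[C:4]=Nc1ccccn1.[O:8]=[CH:6][OH:5]>>C[NH:7]/[C:4](=N/c1ccccn1)[O:8][CH:6]=[O:5]`.

The step drawn here, read from left to right, is an addition of a carboxylic acid to a carbodiimide over a ring of six, giving the O-acylisourea.

What does each molecule bring? One molecule is the carbodiimide, in which C4 stands between N7 and a second nitrogen, with a double bond to each. That second nitrogen carries the pyridine ring, through the ring carbon next to the ring nitrogen. The other molecule is formic acid. Its C6 bears one hydrogen, a double bond to O8 and a single bond to O5, and O5 carries H5.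

Which bonds change? O5-H5 breaks, and N7-H5 forms at the nitrogen with the methyl group. C4-O8 forms between the carbodiimide carbon and the carbonyl oxygen of the acid. N7-C4 drops to a single bond. O8-C6 drops to a single bond, and C6-O5 rises to a double bond.

What is new in the product? C4 now bears O8, and N7 now bears the former H5 as well as its methyl group. O8 links C4 to a formyl group, made up of C6 and O5.

One level throughout, B3LYP-D3(BJ)/def2-SVP, geometries and harmonic frequencies included; 298.15 K, ideal gases at 1 atm each; in this class two molecules meet at the saddle point; each barrier is taken from the separated molecules.

From electronic to Gibbs free energy a barrier adds three changes: zero-point energy, thermal enthalpy, and entropy times minus the temperature.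

This step's barrier is 3.8 kcal/mol in electronic energy and 14.4 kcal/mol in free energy: a correction of +10.6 kcal/mol.

Two molecules become one unit at the saddle point, so free motion turns into vibration: the entropy term alone comes to +12.0 kcal/mol.

The median of the corrections over 53 counted steps of this class is +10.4 kcal/mol; between +9.5 kcal/mol and +11.4 kcal/mol lie four of five; the step told here lies inside that range.

The class's lesson for a further step: electronic barrier plus 10.4 kcal/mol for the barrier in free energy; a margin of 1.0 kcal/mol covered at least four in five counted steps.

Here: 14.2 kcal/mol by the sum, 14.4 kcal/mol by the calculation: 0.2 kcal/mol apart, inside the margin. This step's electronic barrier is better taken from ωB97M-V/def2-TZVP, which on the same geometries gives 10.6 kcal/mol.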